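A: Take the drawn structures first: `[CH:1](=[CH:8]\c1n(C)cnc1)/[C:2](/C=C/c1cncn1C)=O.C(C[S-:6])O>>c1ncn(C)c1[C@H:8]([S:6]CCO)/[CH:1]=[C:2]([O-])/C=C/c1n(C)cnc1`

B: What can be read off them?

A: The sulfur S6 carries the negative charge on the left, and on the right that charge stands on the oxygen at C2. C8 bears a methylated imidazole ring. Between the two sides C8-S6 forms, C8-C1 drops to a single bond, C1-C2 turns into a double bond and the carbonyl bond at C2 drops to a single bond.

B: And what do we call it?

A: As drawn, the step is a conjugate addition of a thiolate to an unsaturated carbonyl compound.

B: How would somebody reason from these drawings?

A: The forecaster was given the structures, the changing bonds, the method and what was asked, but no number. The forecaster reasoned that a bare thiolate in the gas phase should be a strongly nucleophilic anion. It reasoned that ion-dipole attraction should bind the two partners tightly, and that the barrier should stay positive when counted from that arrangement.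

B: Would anything in the substrate make the attack harder?

A: The forecaster thought that the imidazole ring on C8 should donate into the enone and give up that conjugation on attack. It concluded that C8 would be less electrophilic than in a simple enone. The forecaster thought that the delocalized enolate should help the step slightly.

B: And the forming bond?

A: The forecaster expected attack by sulfur at long range, with the forming bond well stretched at the transition state.

B: So to the calculation. What kind is it?

A: Both energies and geometries are those of the neural network potential OrbMol v2. The potential was fitted to ωB97M-V with def2-TZVPD. Energies and geometries both carry a correction from a small network taught on similar steps at the potential's target DFT level. Counting starts at the complex of both partners, with gas-phase electronic energy.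

B: What does the step release or cost overall?

A: This step carries a -10.5 kcal/mol reaction energy, between the minima at either end.

B: How large is the barrier?

A: The computation returns a barrier that comes to 1.5 kcal/mol. The blind forecast of 8.0 kcal/mol for the barrier turned out 6.5 kcal/mol too high. The start is one located arrangement of the partners, in one conformer, which need not be the lowest.

B: What does the saddle point look like in its bonds?

A: GFN2-xTB provided both the charges and the Wiberg bond orders. The saddle point shows a C8-S6 bond order of 0.24 at the saddle, a C8-C1 bond order of 1.54 and a C1-C2 bond order of 1.20.

B: And the charge between the partners?

A: The substrate has taken up electron density at the saddle point, and the hydroxyethanethiolate has given up electron density at the saddle point.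

B: Now the distance between S6 and C8.

A: The optimised structures show a C8-S6 distance of 1.88 Å at the end of the path and C8-S6 measuring 2.72 Å in the transition state. The guess of 2.42 Å for C8-S6 came out 0.30 Å too short. Not drawn is a hydrogen bond at all three points, from a hydroxyl hydrogen to an oxygen. In one direction, forward or back, the barrier is near the method's error. The saddle point lies below the separated partners.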